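The diene `[CH2:8]=[CH:9]/[CH:2]=[CH:4]/OC` carries a methoxy group on its terminus C4, while the other terminus, C8, is an unsubstituted methylene end. The partner `C=C[CH:7]=[O:1]` is an aldehyde whose carbonyl carbon C7 bears a vinyl group. With all reacting atoms labelled, the step is `CO/[CH:4]=[CH:2]/[CH:9]=[CH2:8].C=C[CH:7]=[O:1]>>C=C[C@@H:7]1[CH2:8][CH:9]=[CH:2][C@H:4](OC)[O:1]1`. Two bonds form, C8-C7 and C4-O1. C9-C2 rises to a double bond. C8-C9, C2-C4 and C7-O1 each drop to a single bond. The product `C=C[C@@H:7]1[CH2:8][CH:9]=[CH:2][C@H:4](OC)[O:1]1` is a six-membered ring holding one oxygen, in which C4 bears both the ring oxygen and the methoxy group and C7 keeps its vinyl group. At the transition state the reacting atoms form a ring of six atoms, in the endo arrangement.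

The forecaster reasoned that a carbonyl group should react with a higher barrier than an alkene of like activation, because its pi bond was thought to be strong and its approach demanding. It reasoned that the methoxy group on the diene and the vinyl group on the aldehyde should compensate much of this. For the reaction energy, the forecaster argued that the loss of the strong carbonyl pi bond should make the ring closure less exothermic than an all-carbon one. Against that, the forecaster thought that the new carbon-oxygen bond, the two oxygens on C4 and the small loss of conjugation in the diene should help the product.

A convention comes before any energy: the level is ωB97M-V/def2-TZVP//B3LYP-D3(BJ)/def2-SVP in the gas phase and the energies are given in electronic energy, unless something else is named; a barrier is counted from the separated molecules. For the climb to the saddle point the calculation gives a 20.8 kcal/mol barrier in electronic energy above the separated molecules at ωB97M-V/def2-TZVP//B3LYP-D3(BJ)/def2-SVP in the gas phase. The blind forecast of 21.0 kcal/mol for the barrier in electronic energy above the separated molecules at ωB97M-V/def2-TZVP//B3LYP-D3(BJ)/def2-SVP in the gas phase came out 0.2 kcal/mol too high, which counts as a hit. Across the whole step the products lie at a reaction energy in electronic energy between the separate, relaxed molecules of the two sides at ωB97M-V/def2-TZVP//B3LYP-D3(BJ)/def2-SVP in the gas phase that comes to -26.1 kcal/mol. On this second quantity, the blind forecast of -24.0 kcal/mol for the reaction energy in electronic energy between the separate, relaxed molecules of the two sides at ωB97M-V/def2-TZVP//B3LYP-D3(BJ)/def2-SVP in the gas phase came out 2.1 kcal/mol too high.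

The starting point of the count is the next setting. With the two partners already in contact, the same saddle point stands as a 22.1 kcal/mol barrier in electronic energy above the complex of the two partners at ωB97M-V/def2-TZVP//B3LYP-D3(BJ)/def2-SVP in the gas phase. At the geometry's own level, counted from the complex of the two partners the barrier in electronic energy at B3LYP-D3(BJ)/def2-SVP in the gas phase is 3.0 kcal/mol higher than counted from the separated molecules. Keep basis-set superposition in mind: with a double-zeta basis, partners that sit close use each other's basis functions, so the complex and the saddle point both come out a few kcal/mol too low relative to the separated molecules.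

The level of theory is then varied on fixed geometries: the barrier in electronic energy above the separated molecules in the gas phase, always with the saddle point and the minima on both sides as optimised at B3LYP-D3(BJ)/def2-SVP, comes to 16.7 kcal/mol at B3LYP-D3(BJ)/def2-SVP, 16.6 kcal/mol at B3LYP-D3(BJ)/6-31G(d), 19.9 kcal/mol at M06-2X/6-311+G(d,p), 16.7 kcal/mol at PBE0-D3(BJ)/def2-TZVP and 20.8 kcal/mol at ωB97M-V/def2-TZVP. Against the geometry's own level, in electronic energy in the gas phase, the change from B3LYP-D3(BJ)/def2-SVP to M06-2X/6-311+G(d,p)//B3LYP-D3(BJ)/def2-SVP raises the barrier, counted from the separated molecules, by 3.3 kcal/mol. For the other triple-zeta functional, in electronic energy in the gas phase, the change from B3LYP-D3(BJ)/def2-SVP to PBE0-D3(BJ)/def2-TZVP//B3LYP-D3(BJ)/def2-SVP moves the barrier, counted from the separated molecules, by 0.1 kcal/mol, which counts as about the same. The medium comes at the end. For the polar solvent, going from the gas phase to the SMD (solvation model based on density) continuum model of acetonitrile at B3LYP-D3(BJ)/def2-SVP, in electronic energy, raises the barrier, counted from the separated molecules, by 1.2 kcal/mol. For the other solvent, going from the gas phase to the SMD (solvation model based on density) continuum model of toluene at B3LYP-D3(BJ)/def2-SVP, in electronic energy, moves the barrier, counted from the separated molecules, by 0.8 kcal/mol, which counts as about the same.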